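The starting molecule is an open chain: a ketenimine unit whose terminal carbon carries an amino group and a methylene link to a carboxylic acid. The product is a cyclopropanone bearing the amino group and a hydroxy-imine side group on one ring carbon. The labelled reaction is `N=[C:1]=[C:3](N)C[C:2](=O)[OH:9]>>[H]/N=[C:1](\[OH:9])[C:3]1(N)C[C:2]1=O`. C2-C3 forms, O9-C1 forms and C2-O9 breaks.

The IAO charges on the labelled atoms, at B3LYP-D3(BJ)/def2-SVP, in e, each at the reactant end of the path, at the transition state and at the product end: C2 0.53, 0.48, 0.41; O9 -0.47, -0.42, -0.48; C1 0.13, 0.26, 0.34; C3 -0.01, -0.08, 0.03.

C1 is the central carbon of the ketenimine, held between the imine nitrogen and the amino-bearing carbon, and in the product it carries the hydroxyl oxygen. In the calculation, on the way to the transition state C1 has become more positive by 0.13 e: the largest such shift among the labelled atoms.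

About half of the shift in charge on the labelled atoms is done by the transition state.

Again reactant end, transition state, product end of the path: the Wiberg orders (IAO basis, at B3LYP-D3(BJ)/def2-SVP) of the bonds that change: C2-C3 0.01, 0.21, 0.88; O9-C1 0.00, 0.74, 1.05; C2-O9 1.08, 0.43, 0.01; C3-C1 1.71, 1.30, 0.97.

O9-C1 joins the hydroxyl oxygen of the acid to the ketenimine carbon, and C2-C3 joins the acid carbon to the amino-bearing carbon, which closes the three-membered ring of the product. By the computed orders, among the bonds that form or break the one furthest along at the transition state is O9-C1, which forms, at 70% of its change in bond order; the one least far along is C2-C3, which forms, at 23%.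

Over the bonds that form or break (C2-C3, O9-C1 and C2-O9), and not over those that only change their order, the synchronicity at the transition state comes to 0.73; at 1 all of them would have gone through the same share of their change in bond order.

At C1 two of the changing bonds end, the one to the hydroxyl oxygen and the one to the amino-bearing carbon. Added up over the changing bonds that end at one atom, the Wiberg orders at the reactant end of the path, at the transition state and at the product end come to: C1 (O9-C1 and C3-C1): 1.71, 2.04, 2.02, at the transition state neither lowest nor highest by as much as 0.10.

At the transition state the reacting atoms C1, C3, C2 and O9 form a ring of four atoms. For the passage of the hydroxyl group through that ring the calculation finds a barrier of 54.0 kcal/mol in electronic energy above the minimum at the reactant end of the path at ωB97M-V/def2-TZVP//B3LYP-D3(BJ)/def2-SVP in the gas phase.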